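The bonds that have to be made and broken in this step are read from the atom labels of `C[c:6]1[nH][cH:9][c:2](N)[cH:8]1>>C[C:6]12N[CH:9]1[C:2](N)=[CH:8]2`. Its class: steps of two public data sets, computed anew, in which bonds between the same elements form, break and change their order in the same pattern.

C6-C9 is the one bond to be made. No bond is marked as broken outright, and the three other changes are changes of bond order among the ring carbons. One molecule gives one molecule, and the two structures are isomers.

The reactant is a pyrrole, a five-membered ring of one nitrogen and four carbons. Round the ring the atoms run nitrogen, C9, C2, C8, C6, and back to the nitrogen, which bears a hydrogen and stands between C6 and C9. C6 carries a methyl group and C2 carries an amino group, while C8 and C9 each carry one hydrogen. Drawn with localised double bonds, the ring has one double bond between C6 and C8 and another between C2 and C9. C6 and C9 are thus joined through the nitrogen on one side and through C8 and C2 on the other.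

In the step, C2-C9 drops to a single bond, C6-C8 drops to a single bond, and C2-C8 rises to a double bond. The product is bicyclic: an aziridine ring of C6, C9 and the nitrogen shares the new C6-C9 bond with a cyclobutene ring of C6, C9, C2 and C8. C6 and C9 are now saturated carbons, and the amino group stands on the one remaining double bond, at C2.

Geometries from B3LYP-D3(BJ)/def2-SVP; on them electronic energies in the gas phase, barriers from the minimum at the reactant end of the path. The barrier of this step: 95.5 kcal/mol at M06-2X/def2-TZVP; 93.7 kcal/mol at ωB97M-V/def2-TZVP; the move, -1.8 kcal/mol. Its class, 60 steps computed alike, has a median of -1.2 kcal/mol for that change, with eight of ten from -1.9 kcal/mol to -0.7 kcal/mol: this step lies inside that span. What to allow for on a next step of this class computed alike: 0.7 kcal/mol around the barrier at M06-2X/def2-TZVP with the class's median added, as in eight of ten or more of these steps. On this step itself 95.5 kcal/mol with the median added gives 94.3 kcal/mol, 0.6 kcal/mol from the 93.7 kcal/mol at ωB97M-V/def2-TZVP: within that allowance; with nothing added the two barriers lie 1.8 kcal/mol apart; this step is one of the 60 steps counted.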